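`CO[C:5](=O)[C@:3]1(C)[CH:8]=[CH:4][CH:2]=[C:1]1OC(C)C`

In the five-membered ring of the reactant, C3 is the saturated carbon. It carries a methyl group and, through C5, the ester group. Next to it stands C1, a ring alkene carbon that carries the isopropoxy group. C1 is double-bonded to C2, and C8 is double-bonded to C4.

Which bonds change? The step as drawn is `CO[C:5](=O)[C@:3]1(C)[CH:8]=[CH:4][CH:2]=[C:1]1OC(C)C>>CO[C:5](=O)[C@:1]1(OC(C)C)[C:3](C)=[CH:8][CH:4]=[CH:2]1`. C5-C1 forms and C5-C3 breaks, so the ester group passes from C3 to the neighbouring C1. In the ring, C3-C8 and C2-C4 rise to double bonds, while C1-C2 and C4-C8 drop to single bonds. As drawn, from left to right, this step is a [1,5]-sigmatropic shift of an acyl group around a cyclopentadiene ring.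

How hard should the shift be? The forecaster reasoned that a migrating carbonyl carbon could lean its pi system toward the ring. It reasoned that the bridging arrangement would gain from this, and that the shift would be among the easier ones of its kind. The forecaster mistakenly expected the alkoxy group on C1 to make that carbon a richer partner for the carbonyl carbon, and it expected the barrier to ease from this; the group in fact enriches C2 and C8 rather than C1.

Which way should the energy of the step go? The forecaster judged the lost conjugation of the enol ether to be a small cost. It thought that the methyl group on an alkene carbon and the oxygen on a saturated carbon would outweigh that cost, and it expected the step to run downhill.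

How high is the saddle point? Barriers are counted from the reactant at its lowest located minimum; unless something else is named they are given in electronic energy, in the gas phase, at ωB97M-V/def2-TZVP//B3LYP-D3(BJ)/def2-SVP. The calculation places the step at a 36.0 kcal/mol barrier in electronic energy above the reactant at its lowest located minimum at ωB97M-V/def2-TZVP//B3LYP-D3(BJ)/def2-SVP in the gas phase. The blind forecast of 27.0 kcal/mol for the barrier in electronic energy above the reactant at its lowest located minimum at ωB97M-V/def2-TZVP//B3LYP-D3(BJ)/def2-SVP in the gas phase lies 9.0 kcal/mol under the calculated value.

Does the starting point of the count matter here? The reactant end of the path is a starting point of its own, and from there the climb comes to a 36.0 kcal/mol barrier in electronic energy above the minimum at the reactant end of the path at ωB97M-V/def2-TZVP//B3LYP-D3(BJ)/def2-SVP in the gas phase.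

What do other levels make of the same structures? With the saddle point and the minima on both sides kept as optimised at B3LYP-D3(BJ)/def2-SVP, the barrier in electronic energy above the reactant at its lowest located minimum in the gas phase comes to 33.8 kcal/mol at B3LYP-D3(BJ)/def2-SVP, 34.2 kcal/mol at B3LYP/6-31G(d), 34.2 kcal/mol at M06-2X/def2-TZVP, 35.8 kcal/mol at ωB97X-D/def2-SVP and 36.0 kcal/mol at ωB97M-V/def2-TZVP. Set against the level of the geometries, going from B3LYP-D3(BJ)/def2-SVP to B3LYP/6-31G(d)//B3LYP-D3(BJ)/def2-SVP, in electronic energy in the gas phase, moves the barrier, counted from the reactant at its lowest located minimum, by 0.4 kcal/mol, which counts as about the same. In a second comparison, going from B3LYP-D3(BJ)/def2-SVP to M06-2X/def2-TZVP//B3LYP-D3(BJ)/def2-SVP, in electronic energy in the gas phase, moves the barrier, counted from the reactant at its lowest located minimum, by 0.4 kcal/mol, which counts as about the same. In a third, going from B3LYP-D3(BJ)/def2-SVP to ωB97X-D/def2-SVP//B3LYP-D3(BJ)/def2-SVP, in electronic energy in the gas phase, raises the barrier, counted from the reactant at its lowest located minimum, by 2.0 kcal/mol.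

Solvent comes last, in four continuum models. In the opening pair, going from the gas phase to a conductor-like polarizable continuum model of acetonitrile at B3LYP-D3(BJ)/def2-SVP, in electronic energy, moves the barrier, counted from the reactant at its lowest located minimum, by 0.0 kcal/mol, which counts as about the same, and going from the gas phase to the SMD (solvation model based on density) continuum model of acetonitrile at B3LYP-D3(BJ)/def2-SVP, in electronic energy, moves the barrier, counted from the reactant at its lowest located minimum, by 0.0 kcal/mol, which counts as about the same. In the closing pair, going from the gas phase to a conductor-like polarizable continuum model of toluene at B3LYP-D3(BJ)/def2-SVP, in electronic energy, moves the barrier, counted from the reactant at its lowest located minimum, by 0.0 kcal/mol, which counts as about the same, and going from the gas phase to the SMD (solvation model based on density) continuum model of toluene at B3LYP-D3(BJ)/def2-SVP, in electronic energy, moves the barrier, counted from the reactant at its lowest located minimum, by 0.1 kcal/mol, which counts as about the same.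

Where does the step lead? The two sides show a reaction energy of 8.3 kcal/mol in electronic energy between the separate, relaxed molecules of the two sides at ωB97M-V/def2-TZVP//B3LYP-D3(BJ)/def2-SVP in the gas phase. The blind forecast of -3.0 kcal/mol for the reaction energy in electronic energy between the separate, relaxed molecules of the two sides at ωB97M-V/def2-TZVP//B3LYP-D3(BJ)/def2-SVP in the gas phase lies 11.3 kcal/mol under the calculated value. The path itself closes with a reaction energy of 9.6 kcal/mol in electronic energy between the minima at the two ends of the path at ωB97M-V/def2-TZVP//B3LYP-D3(BJ)/def2-SVP in the gas phase. A second value is a reaction energy of 10.1 kcal/mol in electronic energy between the minima at the two ends of the path at B3LYP-D3(BJ)/def2-SVP in the gas phase.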